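A: Start at the reactant end of the path, with the ring whole. The reaction as drawn is `CO[C@@H:9]1[C:2](=O)[CH:6]=[C:1]1CC(C)C>>CO/[CH:9]=[C:1](/CC(C)C)[CH:6]=[C:2]=O`.

B: Read the left side for me, atom by atom.

A: There is a four-membered ring of C1, C2, C6 and C9. C2 carries the carbonyl oxygen. C9 carries the methoxy group and a hydrogen, and it is a stereocentre. C6 carries a hydrogen and is double-bonded to C1. C1 carries the isobutyl group and has a single bond to C9, which closes the ring through C2.

B: And the right side?

A: An open chain. C9, with its methoxy group and its hydrogen, is double-bonded to C1. C1 keeps the isobutyl group and has a single bond to C6. C6 keeps its hydrogen and is double-bonded to C2. C2 now carries two double bonds, one to C6 and one to the oxygen. C9 has stopped being a stereocentre.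

B: Then list the bonds that change.

A: C2-C9 breaks. C2-C6 rises to a double bond. C1-C9 rises to a double bond. C6-C1 drops to a single bond. Nothing new joins two atoms that were apart.

As drawn, from left to right, this step is an electrocyclic ring opening of a cyclobutenone to a vinylketene.

B: So one bond breaks and three change their order. Here is what I want to know. How high is the top of the path? Where does the transition state lie on the stretch in which these bonds change? How far has C2-C9 gone by then? And how do the two ends of the path compare in energy?

A: We should fix our terms for those questions. Unless something else is named, an energy here is an electronic energy at B3LYP-D3(BJ)/def2-SVP in the gas phase, and a barrier is counted from the minimum at the reactant end of the path. The bond orders are of Wiberg's kind, in the IAO basis.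

B: Take the one bond that breaks as our guide. What does it look like with the ring still closed?

A: In the ring, the bond to watch is C2-C9, and at 6% of the stretch of the path in which the bonds change the electronic energy at B3LYP-D3(BJ)/def2-SVP in the gas phase is 15.3 kcal/mol above the minimum at the reactant end of the path, with C2-C9 at 1.71 Å (bond order 0.81).

B: Go on along the path. What has become of that bond further along, and what is the energy there?

A: Look again at the same bond: at 50% of that stretch the energy is 32.5 kcal/mol, with C2-C9 at 2.08 Å (bond order 0.44). At 50% of that stretch the path is not yet at its end: the energy there lies 40.1 kcal/mol above the minimum at the product end of the path. The calculation gives a reaction energy of -7.6 kcal/mol in electronic energy between the minima at the two ends of the path at B3LYP-D3(BJ)/def2-SVP in the gas phase.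

B: Where exactly does the transition state lie on that stretch?

A: The transition state comes at 52% of the stretch of the path in which the bonds change, and judged by how far the bond changes have come, the transition state is central.

B: And how far along is the bond that breaks? Where does it reach its midpoint?

A: C2-C9 is half changed at 47% of the stretch of the path in which the bonds change.

B: Does the path have any intermediate stop on the way, or is there a single climb?

A: The path runs in one stage.

B: Then the last question: how high is the transition state?

A: The transition state has a 32.6 kcal/mol barrier in electronic energy above the minimum at the reactant end of the path at B3LYP-D3(BJ)/def2-SVP in the gas phase. The same structure has a 37.0 kcal/mol barrier in electronic energy above the minimum at the reactant end of the path at ωB97M-V/def2-TZVP//B3LYP-D3(BJ)/def2-SVP in the gas phase.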